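The nitrone `CC[N+:8](=[CH2:4])[O-:7]` has three groups on its nitrogen N8: the methylene end C4, the oxygen O7 and an ethyl group. Formal charges stand on N8, positive, and on O7, negative, while C4 bears hydrogens alone. The alkyne `CCCC[C:9]#[CH:1]` has two different ends: C1 carries a hydrogen and C9 carries a butyl chain. Two new bonds must join these molecules, and the termini C4 and O7 can meet the alkyne carbons in two ways. On the substituted carbon at oxygen path, drawn as `CC[N+:8](=[CH2:4])[O-:7].CCCC[C:9]#[CH:1]>>CCCC[C:9]1=[CH:1][CH2:4][N:8](CC)[O:7]1`, C4-C1 and O7-C9 form, and the product is `CCCCC1=CCN(CC)O1`. On the substituted carbon at carbon path, drawn as `CC[N+:8](=[CH2:4])[O-:7].CCCC[C:9]#[CH:1]>>CCCC[C:9]1=[CH:1][O:7][N:8](CC)[CH2:4]1`, C4-C9 and O7-C1 form, and the product is `CCCC[C:9]1=[CH:1][O:7][N:8](CC)[CH2:4]1`. Each product is a five-membered ring that keeps O7 bonded to N8, and in each C4-N8 drops to a single bond. C1 and C9 stay joined in both rings, now by a double bond. The butyl chain stays on C9 throughout, and C9 is bonded to O7 in one product and to C4 in the other.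

From these structures the forecaster reasoned that two considerations would point the same way. The forecaster reasoned that C4 reaching C9 would bring the butyl chain close to the ethyl group on N8. It reasoned that O7 reaching C9 would place the chain beside a nearly bare terminus. The forecaster argued that the empty orbital of the nitrone would be concentrated on carbon and that the filled orbital of the alkyne would be larger on C1. It reasoned that matching the large coefficients would join C4 to C1 and O7 to C9. The forecaster expected that the substituted carbon at oxygen path would have the lower barrier. The forecaster judged that a plain alkyl chain would be a weak polarising group and that the gap between the barriers would stay moderate.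

Unless something else is named, an energy here is an electronic energy at ωB97M-V/def2-TZVP on geometries from B3LYP-D3(BJ)/def2-SVP in the gas phase and a barrier is counted from the separated molecules. The blind forecast that the substituted carbon at oxygen path would have the lower barrier holds: the barrier in electronic energy above the separated molecules at ωB97M-V/def2-TZVP//B3LYP-D3(BJ)/def2-SVP in the gas phase on the substituted carbon at carbon path, 15.8 kcal/mol, is higher than that on the substituted carbon at oxygen path, 13.2 kcal/mol. As to the size of the separation, the blind forecast of 2.0 kcal/mol for the gap by which the substituted carbon at oxygen path would lie below the other, both barriers taken in electronic energy above the separated molecules at ωB97M-V/def2-TZVP//B3LYP-D3(BJ)/def2-SVP in the gas phase, came out 0.6 kcal/mol too small, which counts as a hit. Set side by side, the barrier in electronic energy above the separated molecules at ωB97M-V/def2-TZVP//B3LYP-D3(BJ)/def2-SVP in the gas phase of the substituted carbon at carbon path lies 2.6 kcal/mol above that of the substituted carbon at oxygen path. The substituted carbon at oxygen path is favoured over the substituted carbon at carbon path, of the paths computed.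

What then separates the two transition states? At each of them the reacting atoms form a ring of five atoms. By bond order is meant the Wiberg bond order in the IAO basis, by charge the IAO charge, at B3LYP-D3(BJ)/def2-SVP. The transition state is early in both paths. The forming bonds in question are C4-C1 and O7-C9 on one path, and C4-C9 and O7-C1 on the other. One number compares each pair, the synchronicity. In the calculation, the synchronicity at the transition state of the substituted carbon at oxygen path, 0.84, is smaller than that at the transition state of the substituted carbon at carbon path, 0.90.

The charges come next, beginning with the terminus that both paths share. At the oxygen, the charge on O7 at the transition state of the substituted carbon at carbon path, -0.43 e, is more positive than that at the transition state of the substituted carbon at oxygen path, -0.46 e. The alkyne carbons meet different partners on the two paths: C1 meets C4 on one and O7 on the other. The optimised structure on the substituted carbon at oxygen path has -0.28 e on C1 at the transition state of the substituted carbon at oxygen path and 0.03 e on C9. Its counterpart on the substituted carbon at carbon path has -0.17 e on C1 at the transition state of the substituted carbon at carbon path and -0.08 e on C9. The two paths are about the same in the mean share of their change in bond order that the two forming bonds have made and the charge on C4, all at the transition state.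

The two ring products can be compared as well. Between the two sides of each reaction, the reaction energy in electronic energy between the separate, relaxed molecules of the two sides at ωB97M-V/def2-TZVP//B3LYP-D3(BJ)/def2-SVP in the gas phase on the substituted carbon at oxygen path, -51.9 kcal/mol, is lower than that on the substituted carbon at carbon path, -47.4 kcal/mol. A second pair of barriers closes the comparison. The barrier in electronic energy above the separated molecules at B3LYP-D3(BJ)/def2-SVP in the gas phase on the substituted carbon at oxygen path, 7.8 kcal/mol, is lower than that on the substituted carbon at carbon path, 10.8 kcal/mol.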